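Notes to self on one cycloaddition step, `[CH:6]#[N+:9][O-:4].CC(=O)/[CH:7]=[CH:3]/[N:8](C)C>>CC(=O)[C@@H:7]1[O:4][N:9]=[CH:6][C@H:3]1[N:8](C)C`. Start with who sits where. In `[CH:6]#[N+:9][O-:4]` the carbon C6 carries one hydrogen and is triply bonded to N9, which bears the formal positive charge; O4 on the other side of N9 bears the negative one. In `CC(=O)/[CH:7]=[CH:3]/[N:8](C)C` the double bond C3-C7 has an acetyl group on C7 and a dimethylamino group, through N8, on C3. The two substituents lie trans across the double bond as drawn.

Now the product, `CC(=O)[C@@H:7]1[O:4][N:9]=[CH:6][C@H:3]1[N:8](C)C`. Its ring has five members. C6-C3 forms and O4-C7 forms, so the carbon end of the three-atom unit goes to the amino-bearing carbon and the oxygen end to the acetyl-bearing carbon. C6-N9 drops to a double bond, and C3-C7 drops to a single bond. At the saddle point, five of the six labelled atoms make up the ring of reacting atoms; N8 stands outside it, attached to C3. The acetyl carbonyl group there is s-cis to the reacting double bond C3-C7.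

The saddle point and the minima on both sides were optimised at B3LYP-D3(BJ)/def2-SVP; any other level is a single point on those geometries. What is open: how high is the barrier, and by how much does the number differ once the level is changed?

Convention for these notes: unless something else is named, an energy here is an electronic energy at B3LYP-D3(BJ)/def2-SVP in the gas phase, and a barrier is counted from the separated molecules.

Shifts come ahead of the absolute values, one level after the other. For this saddle point, going from B3LYP-D3(BJ)/def2-SVP to M06-2X/6-311+G(d,p)//B3LYP-D3(BJ)/def2-SVP, in electronic energy in the gas phase, raises the barrier, counted from the separated molecules, by 4.8 kcal/mol. Likewise, going from B3LYP-D3(BJ)/def2-SVP to ωB97M-V/def2-TZVP//B3LYP-D3(BJ)/def2-SVP, in electronic energy in the gas phase, raises the barrier, counted from the separated molecules, by 4.6 kcal/mol.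

Then the barriers themselves, same order of levels: with the saddle point and the minima on both sides kept as optimised at B3LYP-D3(BJ)/def2-SVP, the barrier in electronic energy above the separated molecules in the gas phase comes to 15.4 kcal/mol at B3LYP-D3(BJ)/def2-SVP, 20.3 kcal/mol at M06-2X/6-311+G(d,p) and 20.0 kcal/mol at ωB97M-V/def2-TZVP.

Reaction energies get their own paragraph. At the geometry's own level the calculation gives a reaction energy in electronic energy between the separate, relaxed molecules of the two sides at B3LYP-D3(BJ)/def2-SVP in the gas phase that comes to -26.8 kcal/mol. The next single point yields a reaction energy in electronic energy between the separate, relaxed molecules of the two sides at M06-2X/6-311+G(d,p)//B3LYP-D3(BJ)/def2-SVP in the gas phase that comes to -35.2 kcal/mol. For the remaining level I have a reaction energy in electronic energy between the separate, relaxed molecules of the two sides at ωB97M-V/def2-TZVP//B3LYP-D3(BJ)/def2-SVP in the gas phase that comes to -35.8 kcal/mol.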